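`CN(C)C(=O)c1ccc(-[c:2]2[n:8][s:6][c:1](=O)[o:3]2)cc1`

A: Start with what sits on the reacting atoms. C2 carries a benzene ring with a dimethylamide group in the para position, and it is bonded to N8 and O3. C1 carries an exocyclic carbonyl oxygen, and it is bonded to S6 and O3. The heterocycle is a five-membered ring.

B: Draw the step.

A: Here it is: `CN(C)C(=O)c1ccc(-[c:2]2[n:8][s:6][c:1](=O)[o:3]2)cc1>>CN(C)C(=O)c1ccc([C:2]#[N+:8][S-:6])cc1.O=[C:1]=[O:3]`

A: The step drawn here, read from left to right, is a loss of carbon dioxide from a 1,3,4-oxathiazol-2-one to a nitrile sulfide.

B: Which bonds change?

A: C2-O3 breaks and S6-C1 breaks. C2-N8 rises to a triple bond, and C1-O3 rises to a double bond.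

B: What would one have expected from the structures alone?

A: The forecaster reasoned that carbon dioxide would be a very stable molecule to release. It expected the nitrile sulfide, a high-energy dipole, to oppose the step. Both breaking bonds should stretch substantially before the carbon dioxide fragment relaxes. The dimethylamide group should have a remote, small effect on the barrier. The forecaster judged the nitrile sulfide poorly stabilized, so the balance should come out uphill in electronic energy.

B: How high is the barrier, then?

A: What follows is electronic energy at ωB97M-V/def2-TZVP on geometries from B3LYP-D3(BJ)/def2-SVP in the gas phase wherever nothing else is named, with each barrier counted from the reactant at its lowest located minimum. The calculation finds a 42.0 kcal/mol barrier in electronic energy above the reactant at its lowest located minimum at ωB97M-V/def2-TZVP//B3LYP-D3(BJ)/def2-SVP in the gas phase. The blind forecast of 32.0 kcal/mol for the barrier in electronic energy above the reactant at its lowest located minimum at ωB97M-V/def2-TZVP//B3LYP-D3(BJ)/def2-SVP in the gas phase came out 10.0 kcal/mol too low.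

B: Does that number depend on the kind of energy?

A: Take the kinds in turn. With zero-point energy, the step shows a 39.9 kcal/mol barrier in electronic energy with zero-point energy above the reactant at its lowest located minimum at ωB97M-V/def2-TZVP//B3LYP-D3(BJ)/def2-SVP in the gas phase. For enthalpy, it has a 40.4 kcal/mol barrier in enthalpy above the reactant at its lowest located minimum at ωB97M-V/def2-TZVP//B3LYP-D3(BJ)/def2-SVP in the gas phase. The harmonic treatment yields a 38.6 kcal/mol barrier in free energy (harmonic, 1 atm) above the reactant at its lowest located minimum at ωB97M-V/def2-TZVP//B3LYP-D3(BJ)/def2-SVP in the gas phase.

B: And the soft vibrations?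

A: The treatment after Grimme places each vibration's entropy between that of a harmonic oscillator and that of a free rotor, the softer the vibration the closer to the rotor, while zero-point energy and enthalpy stay harmonic. That treatment yields a 39.1 kcal/mol barrier in free energy (low modes after Grimme, 1 atm) above the reactant at its lowest located minimum at ωB97M-V/def2-TZVP//B3LYP-D3(BJ)/def2-SVP in the gas phase.

B: What about the standard state?

A: Under the other standard state, the harmonic route shows a 38.6 kcal/mol barrier in free energy (harmonic, 1 M) above the reactant at its lowest located minimum at ωB97M-V/def2-TZVP//B3LYP-D3(BJ)/def2-SVP in the gas phase. The route after Grimme shows a 39.1 kcal/mol barrier in free energy (low modes after Grimme, 1 M) above the reactant at its lowest located minimum at ωB97M-V/def2-TZVP//B3LYP-D3(BJ)/def2-SVP in the gas phase.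

B: Is there another place to start the count?

A: The end of the path is a starting point of its own. Counting from there, the calculation reports a 42.0 kcal/mol barrier in electronic energy above the minimum at the reactant end of the path at ωB97M-V/def2-TZVP//B3LYP-D3(BJ)/def2-SVP in the gas phase.

B: Where does the step lead?

A: The step has a reaction energy of 17.6 kcal/mol in electronic energy between the minima at the two ends of the path at ωB97M-V/def2-TZVP//B3LYP-D3(BJ)/def2-SVP in the gas phase. It also has a reaction energy of 8.5 kcal/mol in electronic energy between the minima at the two ends of the path at B3LYP-D3(BJ)/def2-SVP in the gas phase. The calculation reports a reaction energy of 22.0 kcal/mol in electronic energy between the separate, relaxed molecules of the two sides at ωB97M-V/def2-TZVP//B3LYP-D3(BJ)/def2-SVP in the gas phase. The blind forecast of 7.0 kcal/mol for the reaction energy in electronic energy between the separate, relaxed molecules of the two sides at ωB97M-V/def2-TZVP//B3LYP-D3(BJ)/def2-SVP in the gas phase came out 15.0 kcal/mol too low.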